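Read the drawing first: `[cH:1]1[cH:7][n:3][n:2][cH:10][n:4]1` meets `C1CC([CH:9]=[CH2:5])C1` and gives `C1CC([C@H:9]2[C@H:10]3[N:2]=[N:3][C@H:7]([CH:1]=[N:4]3)[CH2:5]2)C1`. The first partner is a six-membered ring with three nitrogens. C7 has C1 and N3 as ring neighbours, and C10 sits between the two nitrogens N2 and N4. C7 and C10 stand across the ring from each other, and each carries a hydrogen and no other group. On the alkene, C9 carries the cyclobutane ring and C5 is a bare methylene end. C7-C5 is one new bond. C10-C9 is the other new bond. C5-C9 drops to a single bond. N3-N2 rises to a double bond. C1-N4 rises to a double bond.

The step drawn here, read from left to right, is a Diels-Alder reaction of an azine with an alkene or allene.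

So how high is the saddle point between the two ends? And what happens to that number when the kind of energy or the starting point of the count changes?

Convention for these notes: unless the sentence names something else, read every energy as electronic energy at ωB97M-V/def2-TZVP on geometries from B3LYP-D3(BJ)/def2-SVP in the gas phase and every barrier as measured from the separated molecules. On that footing the step has a barrier of 18.1 kcal/mol above the separated molecules, in electronic energy at ωB97M-V/def2-TZVP//B3LYP-D3(BJ)/def2-SVP in the gas phase.

Now the kinds of energy, one at a time, all still counted from the separated molecules. The first stop on the ladder is a barrier of 19.9 kcal/mol above the separated molecules, in electronic energy with zero-point energy at ωB97M-V/def2-TZVP//B3LYP-D3(BJ)/def2-SVP in the gas phase. Enthalpy comes next, with a barrier of 19.0 kcal/mol above the separated molecules, in enthalpy at ωB97M-V/def2-TZVP//B3LYP-D3(BJ)/def2-SVP in the gas phase. Then the step shows a barrier of 33.4 kcal/mol above the separated molecules, in free energy (harmonic, 1 atm) at ωB97M-V/def2-TZVP//B3LYP-D3(BJ)/def2-SVP in the gas phase.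

The treatment of low modes after Grimme places each vibration's entropy between that of a harmonic oscillator and that of a free rotor, nearer the rotor the softer the vibration, while zero-point energy and enthalpy stay harmonic. With that treatment the step has a barrier of 33.7 kcal/mol above the separated molecules, in free energy (low modes after Grimme, 1 atm) at ωB97M-V/def2-TZVP//B3LYP-D3(BJ)/def2-SVP in the gas phase. Changing the standard state is the last move on the ladder, and the harmonic count comes to a barrier of 31.5 kcal/mol above the separated molecules, in free energy (harmonic, 1 M) at ωB97M-V/def2-TZVP//B3LYP-D3(BJ)/def2-SVP in the gas phase. The low-mode count stands at a barrier of 31.8 kcal/mol above the separated molecules, in free energy (low modes after Grimme, 1 M) at ωB97M-V/def2-TZVP//B3LYP-D3(BJ)/def2-SVP in the gas phase.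

Next question: where does the count start? Taking the other zero, the calculation has a barrier of 22.4 kcal/mol above the complex of the two partners, in electronic energy at ωB97M-V/def2-TZVP//B3LYP-D3(BJ)/def2-SVP in the gas phase. The free-energy count from the same zero is a barrier of 27.3 kcal/mol above the complex of the two partners, in free energy (harmonic, 1 atm) at ωB97M-V/def2-TZVP//B3LYP-D3(BJ)/def2-SVP in the gas phase.

How far apart do the two zeros lie? Counted from the complex of the two partners the barrier in electronic energy at B3LYP-D3(BJ)/def2-SVP in the gas phase is 5.9 kcal/mol higher than counted from the separated molecules. The depth of the complex is no sharp number here: in a double-zeta basis close partners borrow each other's basis functions, and that lowers both the complex and the transition state by a few kcal/mol against the separated molecules.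

Where does the step lead?

The step has a -16.2 kcal/mol reaction energy between the minima at the two ends of the path, in electronic energy at ωB97M-V/def2-TZVP//B3LYP-D3(BJ)/def2-SVP in the gas phase.

The path shows a -11.0 kcal/mol reaction energy between the minima at the two ends of the path, in electronic energy at B3LYP-D3(BJ)/def2-SVP in the gas phase.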